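Question: for the fragmentation `NC(=O)[NH:8][C:4](=O)[CH:9]=O>>O=[CH2:9].NC(=O)[N:8]=[C:4]=O`, which bonds change, what does the saddle point look like, and how high is the barrier?

Read the reactant `NC(=O)[NH:8][C:4](=O)[CH:9]=O` as drawn. N8 carries H8 and sits between two carbonyl carbons: on one side that of the terminal carbamoyl group, on the other side C4. C4 is bonded to the aldehyde carbon C9, which keeps its own oxygen and its own hydrogen on both sides of the equation. The products are `[CH2:9]=O` and `NC(=O)[N:8]=[C:4]=O`. To get there, C9-H8 forms, N8-H8 breaks and C4-C9 breaks, while N8-C4 rises to a double bond. The reacting atoms N8, C4, C9 and H8 form a ring of four atoms at the transition state.

What would one expect from the structures alone? The forecaster reasoned that a hydrogen handed over inside so tight a ring should be costly. It thought that the stable heterocumulene left behind and the somewhat acidic hydrogen on nitrogen would ease the cost, so it expected a barrier above ordinary pericyclic values but below the harshest amide decompositions. The forecaster pictured the carbon-carbon cleavage as the heavy-atom motion, and it expected that bond to be stretched and weakened at the saddle point. The hydrogen was expected to sit between nitrogen and carbon and to keep a larger share of its bond to nitrogen, so the forecaster judged that C4-C9 would be further along than N8-H8.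

Bond orders (Wiberg, IAO basis) and IAO charges are ours, at B3LYP-D3(BJ)/def2-SVP on the geometries of the RGD1 data set. The saddle point and the energies are that set's own: electronic energies at B3LYP-D3/TZVP in the gas phase, each side as the set optimised it, each molecule on its own. The set assigned the saddle point to this reaction with a trained classifier, and it reports no path followed from it at a DFT level.

The optimised saddle point has 1.44 Å for C9-H8 and 1.33 Å for N8-H8 and 2.05 Å for C4-C9 at the transition state. For the breaking carbon-carbon bond, the forecast of 2.05 Å for C4-C9 was exactly right, which counts as a hit. The forecast of 1.35 Å for N8-H8 was 0.02 Å too long, which counts as a hit. How far has each bond come? By bond order, C4-C9 has made 64% of its change in bond order, and N8-H8 has made 59% of its change in bond order. On the comparison of these two breaking bonds: the blind forecast that C4-C9 would be further along than N8-H8 at the transition state stays open: the calculation does not settle it. The forming bond is another matter: C9-H8 has made 36% of its change in bond order at the transition state, and C4-C9 is further along than C9-H8 at the transition state. As to where the saddle point stands between the two sides, the transition state is central.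

Now the energies. The calculation gives a barrier of 94.0 kcal/mol above the reactant. Here the blind forecast of 49.0 kcal/mol for the barrier was 45.0 kcal/mol too low. Between the two sides lies a 22.3 kcal/mol reaction energy. The way back has a 71.6 kcal/mol reverse barrier above the separate products.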